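Look first at what the two paths have in common, and you will see that the whole problem comes down to a single choice of pairing. Both start from the same two molecules: the diene `Cl[C:8]([CH:4]=[CH2:7])=[CH2:5]` and the thione `C1CC[C:2](=[S:6])CC1`. What does the diene bring? It brings two methylene ends, C5 and C7, and a chlorine on the inner carbon C8. What does the thione bring? It brings C2-S6, a carbon-sulfur double bond on a saturated carbon ring. On either path two bonds form, one from each end of the diene. C2-S6, C4-C7 and C5-C8 drop to single bonds and C4-C8 rises to a double bond. Each product holds a new ring of five carbons and one sulfur, which shares a single carbon with the old ring and still carries the chlorine on its double bond.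

Where do the paths part, then? They part at the question of which end meets which atom. One pairing is drawn like this: `Cl[C:8]([CH:4]=[CH2:7])=[CH2:5].C1CC[C:2](=[S:6])CC1>>Cl[C:8]1=[CH:4][CH2:7][C:2]2(CCCCC2)[S:6][CH2:5]1`. Here C7-C2 and C5-S6 form, and the sulfur ends up on C5, directly bonded to the chlorine-bearing C8. This is the sulfur near inner substituent path, the inner substituent being the chlorine. The other pairing looks like this: `Cl[C:8]([CH:4]=[CH2:7])=[CH2:5].C1CC[C:2](=[S:6])CC1>>Cl[C:8]1=[CH:4][CH2:7][S:6][C:2]2(CCCCC2)[CH2:5]1`. Now C5-C2 and C7-S6 form, and the sulfur ends up on C7, with C4 between it and C8. This is the sulfur far from inner substituent path.

You can read all of that off the drawings. What stays open needs the calculation. Which pairing has the lower barrier? And in what way do the two transition states differ?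

Before we go on, keep one convention in mind: charges are IAO charges and bond orders are Wiberg bond orders in the IAO basis, at B3LYP-D3(BJ)/def2-SVP. Where on the way to the products do the two saddle points stand? The transition state is early in both paths.

Now for the heights, and here is how to read them: unless the sentence names something else, read every energy as electronic energy at ωB97M-V/def2-TZVP on geometries from B3LYP-D3(BJ)/def2-SVP in the gas phase and every barrier as measured from the separated molecules. How high is each path? Going from the sulfur near inner substituent path to the sulfur far from inner substituent path lowers the barrier in electronic energy above the separated molecules at ωB97M-V/def2-TZVP//B3LYP-D3(BJ)/def2-SVP in the gas phase by 1.4 kcal/mol, from 14.4 kcal/mol to 13.0 kcal/mol. On the choice of pairing, the sulfur far from inner substituent path is favoured over the sulfur near inner substituent path, of the paths computed.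

What distinguishes the two saddle points? Begin with the balance between the two forming bonds, and take the sulfur near inner substituent path on its own: at the transition state of the sulfur near inner substituent path, C7-C2 and C5-S6 are about equally far along. Now set the two paths side by side: the synchronicity at the transition state of the sulfur near inner substituent path, 0.98, is larger than that at the transition state of the sulfur far from inner substituent path, 0.90.

What about the sulfur atom? The charge on S6 at the transition state of the sulfur near inner substituent path, -0.11 e, is more positive than that at the transition state of the sulfur far from inner substituent path, -0.14 e. And the two diene ends? The calculation has -0.25 e on C7 at the transition state of the sulfur near inner substituent path and -0.26 e on C5. Across the fork you find -0.28 e on C5 at the transition state of the sulfur far from inner substituent path and -0.23 e on C7.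

What of C2 and the overall progress of the bond making? The two paths are about the same in the mean share of their change in bond order that the two forming bonds have made and the charge on C2, all at the transition state.

Turn now to the two products. The reaction energy in electronic energy between the separate, relaxed molecules of the two sides at ωB97M-V/def2-TZVP//B3LYP-D3(BJ)/def2-SVP in the gas phase on the sulfur near inner substituent path, -40.6 kcal/mol, is higher than that on the sulfur far from inner substituent path, -41.8 kcal/mol.

Take one more look at the two barriers. The barrier in electronic energy above the separated molecules at B3LYP-D3(BJ)/def2-SVP in the gas phase on the sulfur far from inner substituent path, 6.3 kcal/mol, is lower than that on the sulfur near inner substituent path, 8.1 kcal/mol.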